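`C1CC([CH2:5]/[CH:1]=[CH:3]\[CH:2]=[CH2:8])C1`

Let us start with the bonds. H5-C5 breaks and H5-C8 forms: one hydrogen leaves the methylene carbon next to the cyclobutyl group and arrives at the terminal methylene end of the diene. Here is the whole step with its labels: `C1CC([CH2:5]/[CH:1]=[CH:3]\[CH:2]=[CH2:8])C1>>C1CC(/[CH:5]=[CH:1]/[CH:3]=[CH:2]\[CH3:8])C1`.

We read the chain from C5 through C1, C3 and C2 to C8. In the reactant `[CH2:8]=[CH:2]/[CH:3]=[CH:1]\[CH2:5]C1CCC1` the double bonds are drawn at C1-C3 and C2-C8. In the product `[CH3:8]/[CH:2]=[CH:3]\[CH:1]=[CH:5]\C1CCC1` they are drawn at C5-C1 and C3-C2. C5-C1 rises to a double bond, and C3-C2 rises to a double bond. C1-C3 drops to a single bond, and C2-C8 drops to a single bond. The four-membered carbon ring is drawn the same on both sides, and C8 ends as a methyl group.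

The saddle point and the minima on both sides were optimised at B3LYP-D3(BJ)/def2-SVP, and each of the other levels we look at is a single point on those structures. Now our questions. How high is the barrier for handing H5 across? By how much does that number differ when we go from the geometry's own level to one of the others? Before any energy goes on the board, our convention: energies are given in electronic energy at B3LYP-D3(BJ)/def2-SVP in the gas phase, unless something else is named, and a barrier is counted from the reactant at its lowest located minimum.

We take the shifts before the barriers, keeping the geometry's own functional for a start. In the calculation, going from B3LYP-D3(BJ)/def2-SVP to B3LYP-D3(BJ)/6-31G(d)//B3LYP-D3(BJ)/def2-SVP, in electronic energy in the gas phase, raises the barrier, counted from the reactant at its lowest located minimum, by 1.1 kcal/mol.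

Next we write down the two levels built on another functional, one basis set and then the other. Here going from B3LYP-D3(BJ)/def2-SVP to M06-2X/6-31G(d)//B3LYP-D3(BJ)/def2-SVP, in electronic energy in the gas phase, raises the barrier, counted from the reactant at its lowest located minimum, by 2.8 kcal/mol. With the other basis set, going from B3LYP-D3(BJ)/def2-SVP to M06-2X/6-311+G(d,p)//B3LYP-D3(BJ)/def2-SVP, in electronic energy in the gas phase, raises the barrier, counted from the reactant at its lowest located minimum, by 3.1 kcal/mol.

One shift remains for the board. For it, going from B3LYP-D3(BJ)/def2-SVP to ωB97X-D/6-311+G(d,p)//B3LYP-D3(BJ)/def2-SVP, in electronic energy in the gas phase, raises the barrier, counted from the reactant at its lowest located minimum, by 3.1 kcal/mol.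

Now we turn to the barriers themselves, written side by side for this one saddle point. As computed, the barrier in electronic energy above the reactant at its lowest located minimum in the gas phase, always with the saddle point and the minima on both sides as optimised at B3LYP-D3(BJ)/def2-SVP, comes to 35.0 kcal/mol at B3LYP-D3(BJ)/def2-SVP, 36.2 kcal/mol at B3LYP-D3(BJ)/6-31G(d), 38.1 kcal/mol at M06-2X/6-311+G(d,p), 37.9 kcal/mol at M06-2X/6-31G(d), 34.0 kcal/mol at PBE0-D3(BJ)/def2-TZVP and 38.1 kcal/mol at ωB97X-D/6-311+G(d,p).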